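The groups on and next to the reacting atoms are what I read off first in `CC(=O)[N-:6][N+:5](C)=[CH2:7].COC[CH:1]=[CH2:4]>>COC[C@H:1]1[N:6](C(C)=O)[N:5](C)[CH2:7][CH2:4]1`. The step drawn here, read from left to right, is a 1,3-dipolar cycloaddition of an azomethine imine to an alkene. On the left, N6 carries an acetyl group and a formal negative charge. Its neighbour N5 carries a methyl group and a formal positive charge, and N5 is double-bonded to C7, a methylene end. The other molecule on the left is an alkene: C1 carries one hydrogen and a methoxymethyl group, and its double bond runs to C4, a methylene end. On the right stands one neutral molecule, with a formal charge on neither nitrogen. Two bonds are new: C7-C4 joins the two methylene ends, and N6-C1 joins the nitrogen bearing the acetyl group to the carbon bearing the methoxymethyl group. C7-N5 drops to a single bond, and C4-C1 drops to a single bond. The product ring has five atoms, in the order C1, N6, N5, C7, C4. The acetyl group on N6 and the methoxymethyl group on C1 stand on neighbouring ring atoms. C1 is a stereocentre in the product, with four different neighbours: hydrogen, the methoxymethyl group, N6 and C4. The drawing gives one configuration there. Both levels are run on one set of geometries, from B3LYP-D3(BJ)/def2-SVP; the energies are electronic, in the gas phase; reaction energies are differences between the separate, relaxed molecules of the two sides. At B3LYP-D3(BJ)/def2-SVP this step's reaction energy is -52.7 kcal/mol; at B3LYP-D3(BJ)/def2-TZVP it is -43.4 kcal/mol, a shift of +9.3 kcal/mol. Over 238 counted steps of this class, the median shift is +8.8 kcal/mol and eight of ten fall between +8.0 kcal/mol and +10.1 kcal/mol; among those counted, this step lies inside that span. On a further step of the class, the class's rule gives that step's reaction energy at B3LYP-D3(BJ)/def2-TZVP as the one at B3LYP-D3(BJ)/def2-SVP plus 8.8 kcal/mol, with a margin of 1.3 kcal/mol, as far as that span reaches from the median; that margin is on the change of level alone. Worked on this step, -52.7 kcal/mol plus 8.8 kcal/mol makes -43.9 kcal/mol, against -43.4 kcal/mol at B3LYP-D3(BJ)/def2-TZVP, a gap of 0.5 kcal/mol, inside the margin.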